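`C1C(C1)C(C1CC1)[N:9]1CCN(C(C2CC2)C2CC2)[C@@H](C1)C1NCCN=1.[CH2:4](C=C)[Br:2]`

Let us put two bonds on the board, N9-C4 and C4-Br2, and write the reaction beneath them: `C1C(C1)C(C1CC1)[N:9]1CCN(C(C2CC2)C2CC2)[C@@H](C1)C1NCCN=1.[CH2:4](C=C)[Br:2]>>C=C[CH2:4][N@+:9]1(C(C2CC2)C2CC2)CCN(C(C2CC2)C2CC2)[C@H](C2=NCCN2)C1.[Br-:2]`

N9-C4 forms and C4-Br2 breaks. In kind, the step is a displacement of halide from an alkyl halide by a tertiary amine.

Let us read the two reactants. The substrate has a six-membered ring holding two nitrogens, and each of those nitrogens carries a carbon with two cyclopropyl rings. A second ring, of five atoms, hangs on that ring and appears unchanged on the right. In the allyl bromide, C4 is the methylene carbon between the vinyl group and Br2. In the product, N9 bears a positive formal charge and bromide stands alone as an anion.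

So we have two questions for the board. How high is the barrier to this step? And when we say "the barrier", which number do we mean?

For the board, counting starts at the isolated molecules, in gas-phase electronic energy, if nothing else is said. The source of both energies and geometries is the neural network potential OrbMol v2.

For our step, the computation shows a 15.0 kcal/mol barrier, in electronic energy, above the separated molecules. The barrier is that of one initial conformer.

Now we turn from bare electronic energy to free energy. The treatment of low modes after Grimme places the entropy of each vibration between that of a harmonic oscillator and that of a free rotor, the softer the vibration the closer to the rotor, while zero-point energy and enthalpy stay harmonic. In free energy (Grimme's treatment of low modes, 1 atm and 298 K), the barrier counted from the separated molecules is 15.8 kcal/mol higher than in electronic energy. We write the new figure on the board as a 30.8 kcal/mol barrier, in free energy, above the separated molecules.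

That leaves one more question: from where do we count? Two partners give us two choices. The electronic barrier is 10.3 kcal/mol higher from the complex of both partners than from the separate molecules. Beside the number we began with, we now write a 25.3 kcal/mol barrier, in electronic energy, above the two partners' complex. Its free-energy counterpart is a 27.0 kcal/mol barrier, in free energy, above the complex of both partners. The potential was trained to match ωB97M-V in def2-TZVPD.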